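At the saddle point of the step `O=[C:4]1CO[CH2:3][O:5]1>>O=[CH:4]CO[CH:3]=[O:5]`, the reacting atoms C3, H3, C4 and O5 form a ring of four atoms. What changes in this step is this: a carbon-hydrogen bond forms, a carbon-hydrogen bond breaks, a carbon-oxygen bond breaks and a carbon-oxygen single bond becomes a double bond; the class of this step holds steps that start from one molecule, taken from two public data sets and computed anew, that share one pattern of such changes with it. The class takes in which changing bonds share an atom and leaves out all else in a structure; in size the members go up to 9 non-hydrogen atoms.

The reactant is a five-membered cyclic ester with two oxygen atoms in its ring. C4 is the carbonyl carbon: it bears an exocyclic oxygen through a double bond and is joined to the ring oxygen O5 and to a ring methylene group. C3 is a second methylene carbon, carrying H3 and one further hydrogen, and it stands between O5 and the other ring oxygen. O5 is bonded to C3 and C4 alone, and it links the two reacting carbons. The hydrogen H3 is the atom that the first two changes share: C3-H3 breaks and C4-H3 forms. C4-O5 breaks, which opens the ring, and C3-O5 rises to a double bond. The product is an open chain: C4 now bears the former H3 as the hydrogen of an aldehyde group, and C3, with its one remaining hydrogen and its double bond to O5, is the carbon of a formate ester.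

In this class one molecule passes through the saddle point; its barriers here are measured from the minimum at the reactant end of the path, at B3LYP-D3(BJ)/def2-SVP, gas phase, on that level's own geometries and harmonic frequencies. No vibration is ever at rest; what all of them keep at absolute zero is the zero-point energy, and its change enters the barrier. -4.3 kcal/mol: that is the correction of this step, whose barrier is 72.2 kcal/mol in electronic energy and 67.9 kcal/mol with zero-point energy. In the 63 steps counted for this class the median correction is -4.3 kcal/mol, four in five from -5.5 kcal/mol to -3.4 kcal/mol; this step's correction lies inside that range. Taking 4.3 kcal/mol off the electronic barrier of each of these steps gave the one with zero-point energy to within 1.2 kcal/mol in at least four cases in five: the margin to keep. Applied here the rule yields 67.9 kcal/mol, the calculation 67.9 kcal/mol; that leaves 0.0 kcal/mol, which is inside the margin.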